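What has to happen to the bonds in `Clc1cccc([S@@:3]([S:9][CH3:4])=[O:8])c1>>[CH2:4]=[S:9].Clc1cccc([S:3][OH:8])c1`, and where does this step stand in its class?

H4-O8 has to be made, while H4-C4 and S9-S3 have to be broken. As drawn, from left to right, this step is a syn elimination of a thiosulfinate over five centres, giving a thiocarbonyl compound and a sulfenic acid.

The reactant is one molecule built around S3. S3 carries a phenyl ring, O8 and S9, and it is drawn with a defined configuration. The ring has a chlorine meta to S3. S9 links S3 to C4, a methyl carbon with three hydrogens, of which H4 is one. The product side holds two separate molecules. One is thioformaldehyde, made of C4, S9 and the two hydrogens that remain on C4. In this molecule C4-S9 rises to a double bond. The other is the sulfenic acid, in which S3 carries the chlorinated ring and O8, and O8 carries the former H4. O8 is drawn with a double bond to S3 in the reactant and with a single bond in the sulfenic acid. S3 is drawn with no configuration in the sulfenic acid, and it has two partners there in place of three.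

Electronic energies in the gas phase are used throughout; a reaction energy is the difference between the separate, relaxed molecules of the two sides; the geometries come from B3LYP-D3(BJ)/def2-SVP and stay the same at both levels. From B3LYP-D3(BJ)/def2-SVP to B3LYP-D3(BJ)/def2-TZVP this step's reaction energy goes from 20.4 kcal/mol to 28.7 kcal/mol; that is a shift of +8.3 kcal/mol. Over 96 counted steps of this class, the same change of level shifts the reaction energy by +7.0 kcal/mol in the median, by +5.5 kcal/mol to +8.2 kcal/mol in eight of ten; this step, one of those counted, lies over that span. Given a further step of the class, the class's rule gives that step's reaction energy at B3LYP-D3(BJ)/def2-TZVP as the one at B3LYP-D3(BJ)/def2-SVP plus 7.0 kcal/mol; 1.5 kcal/mol is the margin (how far that span reaches from its median); that margin is on the change of level alone. Applied to this step, the rule turns 20.4 kcal/mol into 27.4 kcal/mol (plus 7.0 kcal/mol); the value computed at B3LYP-D3(BJ)/def2-TZVP is 28.7 kcal/mol; the difference, 1.3 kcal/mol, is inside the margin; taken over unchanged, the value at B3LYP-D3(BJ)/def2-SVP would lie 8.3 kcal/mol from the one at B3LYP-D3(BJ)/def2-TZVP; a step beyond the span's end nearer the median can still lie inside the margin, which is the span's longer side.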